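In `CC(C)(C)[C:6](=O)[C:2]#[N:5]` the carbonyl carbon C6 carries three things: a tert-butyl group, the doubly bonded oxygen, and the cyano carbon C2, which is triply bonded to the terminal nitrogen N5. In `CC(C)(C)[C:6](=O)[N+:5]#[C-:2]` the same carbonyl carbon, with the same tert-butyl group and the same oxygen, is attached to N5, and C2 has become the terminal atom. As drawn, N5 now bears a formal positive charge and C2 a formal negative charge, while the link between them is still written as a triple bond. The step is therefore an exchange of the end by which the two-atom unit is held: C6-C2 breaks and C6-N5 forms. Nothing else in the molecule is redrawn, and no second molecule takes part. At the saddle point the reacting atoms C6, C2 and N5 form a ring of three atoms.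

Two questions are open. How high is the barrier for moving the acyl carbon from one end of the unit to the other? And how much does that number move when the energy of the same stationary points is evaluated at another level? An energy needs its convention stated beforehand: the level is B3LYP-D3(BJ)/def2-SVP in the gas phase and the energies are given in electronic energy, unless something else is named; a barrier is counted from the minimum at the reactant end of the path.

The saddle point and the two minima were optimised at the level just named, and for the climb from the acyl cyanide the calculation gives a barrier in electronic energy above the minimum at the reactant end of the path at B3LYP-D3(BJ)/def2-SVP in the gas phase that comes to 44.9 kcal/mol. For the isocyanide end of the path the calculation gives an 11.1 kcal/mol reaction energy in electronic energy between the minima at the two ends of the path at B3LYP-D3(BJ)/def2-SVP in the gas phase.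

The nearest level by name leaves out the dispersion term, and as a single point it yields a barrier in electronic energy above the minimum at the reactant end of the path at B3LYP/def2-SVP//B3LYP-D3(BJ)/def2-SVP in the gas phase that comes to 45.4 kcal/mol. For the role of that term, at B3LYP-D3(BJ)/def2-SVP, in electronic energy, the D3(BJ) dispersion term moves the barrier, counted from the minimum at the reactant end of the path, by 0.5 kcal/mol, which counts as about the same. The energy of reaction then comes out as an 11.4 kcal/mol reaction energy in electronic energy between the minima at the two ends of the path at B3LYP/def2-SVP//B3LYP-D3(BJ)/def2-SVP in the gas phase.

The remaining level changes both the functional and the basis set, again as a single point, and the calculation gives a barrier in electronic energy above the minimum at the reactant end of the path at ωB97M-V/def2-TZVP//B3LYP-D3(BJ)/def2-SVP in the gas phase that comes to 39.8 kcal/mol. For the isomerisation as a whole it yields an 11.1 kcal/mol reaction energy in electronic energy between the minima at the two ends of the path at ωB97M-V/def2-TZVP//B3LYP-D3(BJ)/def2-SVP in the gas phase. For the barrier, set against B3LYP-D3(BJ)/def2-SVP, ωB97M-V/def2-TZVP//B3LYP-D3(BJ)/def2-SVP lowers the barrier, counted from the minimum at the reactant end of the path, by 5.0 kcal/mol, both in electronic energy in the gas phase.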